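`O=c1o[cH:8][cH:4][cH:6][c:9]1C(F)(F)F.Br[C:2]#[CH:3]>>O=C1O[C@@H:8]2[CH:4]=[CH:6][C@@:9]1(C(F)(F)F)[C:2](Br)=[CH:3]2`

`O=c1o[cH:8][cH:4][cH:6][c:9]1C(F)(F)F.[CH:2]#[CH:3]>>O=C1O[C@H:8]2[CH:4]=[CH:6][C@:9]1(C(F)(F)F)[CH:2]=[CH:3]2`

As drawn, from left to right, either reaction is a Diels-Alder reaction of a 2-pyrone with an alkyne.

What stays the same in both reactions is the pyrone: a six-membered ring of the ring oxygen, the carbonyl carbon and the four carbons C8, C4, C6 and C9, with a trifluoromethyl group on C9. C8 is bonded to the ring oxygen, and C9 to the carbonyl carbon. The same two bonds form in the bromo member and the hydrogen member, C9-C2 and C8-C3, and no bond breaks as drawn. Within the pyrone, C9-C6 and C4-C8 each drop to a single bond, and C6-C4 rises to a double bond. The triple bond C2-C3 of the alkyne becomes a double bond. The one group that is changed sits on C2, an atom that gains a bond: in the bromo member this atom carries bromine, in the hydrogen member hydrogen. C3 carries hydrogen in both. Each product is a bicyclic lactone with C8 and C9 as bridgeheads, joined by three bridges of two atoms each: the ring oxygen with the carbonyl carbon, C4 with C6, and C3 with C2. The trifluoromethyl group remains on C9, and the bromine or hydrogen on C2 stands next to that bridgehead.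

The zero of both barriers is the separated molecules; gaps of 1.0 kcal/mol or less are left uncalled; no structure is optimised anew for either level: the geometries are those of B3LYP-D3(BJ)/def2-SVP; the kind of energy and the medium stay the same throughout: electronic energy, in the gas phase.

At M06-2X/def2-TZVP, the bromo member has a barrier of 26.5 kcal/mol and the hydrogen member one of 22.0 kcal/mol: the hydrogen member has the lower one, by 4.5 kcal/mol.

For the bromo member the barrier at ωB97M-V/def2-TZVP is 25.9 kcal/mol, for the hydrogen member it is 22.2 kcal/mol: the hydrogen member has the lower one, by 3.7 kcal/mol.

From M06-2X/def2-TZVP to ωB97M-V/def2-TZVP the bromo member's barrier moves by -0.6 kcal/mol and the hydrogen member's by +0.2 kcal/mol; the hydrogen member's barrier less the bromo member's makes a gap of -4.5 kcal/mol before the change and of -3.7 kcal/mol after, a move of 0.8 kcal/mol.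

Over 533 counted pairs, made of 315 reactions of this class, 0.5 kcal/mol is the median size of a barrier's move and 0.3 kcal/mol that of a gap's; eight of ten gaps move by 0.6 kcal/mol or less; among the 319 pairs with a called gap at M06-2X/def2-TZVP the order is the same at ωB97M-V/def2-TZVP for 273, the other way round for none and too close to call for 46; the count holds this pair too.

If a further pair of this class is in question, take the gap at M06-2X/def2-TZVP as the estimate of the gap at ωB97M-V/def2-TZVP, usually to within 0.6 kcal/mol; a single barrier moves further, though by less than twice as much: 0.5 kcal/mol in the median against 0.3 kcal/mol; what is counted is how the change of level carries through a pair, not the error of either level.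

The gap of this pair moves by 0.8 kcal/mol, which lies beyond the 0.6 kcal/mol of eight in ten; the order of the two holds, with the hydrogen member the lower at M06-2X/def2-TZVP as at ωB97M-V/def2-TZVP.

How often such an estimate holds was counted on some computed cases of the class; for further cases it may hold less often.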